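`FC(F)(F)[C:6]#[N+:2][O-:8].C[C:3]1=[CH:4]CCCC1=O>>C[C@:3]12C(=O)CCC[C@H:4]1[O:8][N:2]=[C:6]2C(F)(F)F`

`C=C[C:6]#[N+:2][O-:8].C[C:3]1=[CH:4]CCCC1=O>>C=C[C:6]1=[N:2][O:8][C@H:4]2CCCC(=O)[C@@:3]12C`

Read from left to right, both reactions drawn here are of one class: each is a 1,3-dipolar cycloaddition of a nitrile oxide to an alkene.

The single change between the two structures is the group on C6: the trifluoromethyl member has a trifluoromethyl group there, the vinyl member a vinyl group. Everything else in the two drawings is shared. Each reaction starts from a nitrile oxide, a chain of C6, N2 and O8 with a triple bond from C6 to N2, a positive charge on N2 and a negative charge on O8. The alkene partner is a methylcyclohexenone, a six-membered ring ketone. Its ring double bond runs from C3 to C4; C3 carries a methyl group and is bonded to the ketone carbon, and C4 carries one hydrogen.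

Two bonds form, C6-C3 and O8-C4, and as drawn no bond breaks. The C3-C4 double bond drops to a single bond. The C6-N2 triple bond becomes a double bond, and the charges on N2 and O8 are gone from the product.

The changed group sits directly on C6, an atom that gains a bond in the reaction. The three fluorines of the one group and the carbon-carbon double bond of the other reach the product as drawn.

Each product has two rings: a new five-membered ring of C3, C4, O8, N2 and C6, fused along C3-C4 to the original six-membered ring, which keeps its ketone. C3 ends with four carbon neighbours, the methyl group among them.

No lower barrier is named where the two lie within 1.0 kcal/mol; no structure is optimised anew in the solvent model: the geometries are the gas-phase ones; the zero of both barriers is the separated molecules; the kind of energy and the level stay the same throughout: electronic energy, at B3LYP-D3(BJ)/def2-SVP.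

In the gas phase one finds a barrier of 6.1 kcal/mol for the trifluoromethyl member and of 6.7 kcal/mol for the vinyl member: the two lie 0.6 kcal/mol apart, too close to call.

The barriers in a conductor-like polarizable continuum model of acetonitrile are 7.1 kcal/mol for the trifluoromethyl member and 9.5 kcal/mol for the vinyl member: the trifluoromethyl member has the lower one, by 2.4 kcal/mol.

Between the gas phase and the conductor-like model of acetonitrile the two barriers move by +1.0 kcal/mol (the trifluoromethyl member) and +2.8 kcal/mol (the vinyl member); the gap between the two, counted as the vinyl member's barrier less the trifluoromethyl member's, changes from +0.6 kcal/mol to +2.4 kcal/mol, by 1.8 kcal/mol.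

Across 781 counted pairs of 884 reactions in this class, 1.6 kcal/mol is the median size of a barrier's move and 0.3 kcal/mol that of a gap's; eight of ten gaps move by 0.7 kcal/mol or less; among the 445 pairs with a called gap in the gas phase the order is the same in the conductor-like model of acetonitrile for 388, the other way round for 1 and too close to call for 56; this pair is among those counted.

Where a further pair of the class comes in, what the gap is in the gas phase serves as the estimate in the conductor-like model of acetonitrile, and 0.7 kcal/mol is what eight of ten keep within; a barrier by itself moves by 1.6 kcal/mol in the median, at least twice as far as a gap (0.3 kcal/mol); these numbers are on the change of medium alone, not on how true the continuum model is.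

With 1.8 kcal/mol, the move of this pair's gap lies beyond the 0.7 kcal/mol that eight of ten keep; and an order that cannot be called in the gas phase is called in the conductor-like model of acetonitrile: the lower barrier is the trifluoromethyl member's.

How often such an estimate holds was counted on some computed cases of the class; for further cases it may hold less often.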